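When `COc1ccc(/C=[S+]/[O-])cc1` meets `C#CC(F)(F)F`, which alkyne carbon ends up on oxygen, and how do the two ways of adding compare?

Start with what each molecule brings, because both ways begin from the same two structures. With its reacting atoms labelled, one partner is `COc1ccc(/[CH:5]=[S+:7]/[O-:3])cc1`. A para-methoxyphenyl group stands on C5, C5 is doubly bonded to S7, and S7 carries O3, with a formal positive charge on sulfur and a formal negative charge on oxygen. The other partner is `FC(F)(F)[C:4]#[CH:6]`. It has a triple bond between C4 and C6, with the trifluoromethyl group on C4 and a hydrogen on C6.

The chain C5, S7, O3 has two ends, C5 and O3, and the alkyne has two ends, C4 and C6. Each end of the chain takes one alkyne carbon, and there are exactly two ways of pairing them. One way joins C5 to C6 and O3 to C4: `COc1ccc(/[CH:5]=[S+:7]/[O-:3])cc1.FC(F)(F)[C:4]#[CH:6]>>COc1ccc([C@@H:5]2[S:7][O:3][C:4](C(F)(F)F)=[CH:6]2)cc1`. This is the substituted carbon at oxygen path, named for the carbon with the trifluoromethyl group, which ends up bonded to O3. The other way joins C5 to C4 and O3 to C6: `COc1ccc(/[CH:5]=[S+:7]/[O-:3])cc1.FC(F)(F)[C:4]#[CH:6]>>COc1ccc([C@H:5]2[S:7][O:3][CH:6]=[C:4]2C(F)(F)F)cc1`. This is the substituted carbon at carbon path, where that same carbon ends up bonded to C5.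

On each path two bonds form in the same step and a ring of five atoms closes. C5-S7 drops to a single bond on both paths, and C4-C6 drops to a double bond. What differs is the pairing. Three questions are open. How far have the new bonds come at each transition state? How high is each barrier? Which path does the calculation favour, and by how much?

Take the substituted carbon at oxygen path. One convention is needed here: bond orders are Wiberg bond orders in the IAO basis, at B3LYP-D3(BJ)/def2-SVP. The saddle point of this pairing shows C5-C6 at 2.26 Å and O3-C4 at 2.07 Å at the transition state of the substituted carbon at oxygen path. How far have those two bonds come in bond order? C5-C6 has covered 30% of the way to its product bond order, and O3-C4 has covered 28% of the way to its product bond order.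

Turn now to the substituted carbon at carbon path, where the pairing is swapped and C5 meets the carbon with the trifluoromethyl group. Here the optimised structure has C5-C4 at 2.37 Å and O3-C6 at 2.00 Å at the transition state of the substituted carbon at carbon path. And the bond orders for this pairing? C5-C4 has covered 25% of the way to its product bond order, and O3-C6 has covered 31% of the way to its product bond order. Where do these two saddle points stand along their paths? In the calculation, the transition state is early in both paths.

Now the heights. Both paths start from the same two molecules. The level is ωB97M-V/def2-TZVP//B3LYP-D3(BJ)/def2-SVP in the gas phase and the energies are given in electronic energy, unless something else is named; a barrier is counted from the separated molecules. Setting the two paths side by side, from the substituted carbon at carbon path to the substituted carbon at oxygen path the barrier in electronic energy above the separated molecules at ωB97M-V/def2-TZVP//B3LYP-D3(BJ)/def2-SVP in the gas phase goes up by 2.6 kcal/mol, from 14.0 kcal/mol to 16.6 kcal/mol. As for the choice between the two pairings, the substituted carbon at carbon path is favoured over the substituted carbon at oxygen path, of the paths computed.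

Next come the closed rings. In `COc1ccc([C@H]2C=C(C(F)(F)F)OS2)cc1` the trifluoromethyl group stands on the ring carbon bonded to oxygen, and in `COc1ccc([C@H]2SOC=C2C(F)(F)F)cc1` it stands on the ring carbon bonded to the carbon that bears the aryl group. For these two rings, the reaction energy in electronic energy between the separate, relaxed molecules of the two sides at ωB97M-V/def2-TZVP//B3LYP-D3(BJ)/def2-SVP in the gas phase on the substituted carbon at oxygen path, -55.6 kcal/mol, is higher than that on the substituted carbon at carbon path, -58.9 kcal/mol.

One last comparison takes the same two transition states again: the barrier in electronic energy above the separated molecules at B3LYP-D3(BJ)/def2-SVP in the gas phase on the substituted carbon at oxygen path, 7.8 kcal/mol, is higher than that on the substituted carbon at carbon path, 3.9 kcal/mol.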